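`C[C@H]1CC/[C:3](=[O+:2]/[O-:9])N1`

The forecaster thought first of the ring nitrogen that stands directly on C3. In `C[C@H]1CC/[C:3](=[O+:2]/[O-:9])N1` the carbon C3 carries a double bond to O2, O2 is drawn with a positive formal charge, and O9 hangs on O2 with a negative one. In `CC1CC[C:3]2(N1)[O:9][O:2]2` the three atoms C3, O2 and O9 make a ring of three, joined at C3 to the ring of five. As drawn, C3-O9 forms, and C3-O2 drops to a single bond.

What has to be known before a barrier can be named? To the forecaster the answer lay in the lone pair on nitrogen. The forecaster reasoned that this lone pair pushes electron density toward C3 and that O9 would find a poorer target there. It reasoned further that the same donation should stabilise the open species and that the closed one would get no like benefit. The forecaster concluded that both effects should raise the barrier above that of a simpler case. The forecaster argued that the driving force should be reduced by the same effects, so the new bond was expected to be roughly midway between contact and full bond, on the tighter side. The transition state was expected to be central.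

Now the calculation. Does the closure need an intermediate? As for the course of the path, the path runs in one stage. The saddle point found on it has a single imaginary frequency of 345i cm-1, and its reacting atoms form the ring of three.

How close has O9 come to C3 at that point? The calculation gives a C3-O9 distance of 2.03 Å at the transition state. The bond at its end point shows a C3-O9 distance of 1.40 Å at the product end of the path.

A distance alone does not say how much bonding there is. A convention is needed for that: bond orders are Wiberg bond orders in the IAO basis and charges are IAO charges, at B3LYP-D3(BJ)/def2-SVP. On that scale the calculation gives a bond order of 0.22 for C3-O9 at the transition state and a bond order of 1.25 for C3-O2. Counted as progress, C3-O9 has made 12% of its change in bond order.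

Where do the charges stand on the two atoms that meet? The open species carries a charge of -0.54 e on O9 at the reactant end of the path and a charge of 0.39 e on C3. The saddle point carries a charge of -0.51 e on O9 at the transition state and a charge of 0.49 e on C3.

Only now does the question of height come up, and it needs its own convention: unless something else is named, an energy here is an electronic energy at ωB97M-V/def2-TZVP on geometries from B3LYP-D3(BJ)/def2-SVP in the gas phase, and a barrier is counted from the minimum at the reactant end of the path. The calculation gives a barrier of 19.1 kcal/mol in electronic energy above the minimum at the reactant end of the path at ωB97M-V/def2-TZVP//B3LYP-D3(BJ)/def2-SVP in the gas phase. Does that number hang on the choice of functional? The check is made with three of them: on this one geometry the barrier in electronic energy above the minimum at the reactant end of the path in the gas phase comes to 19.7 kcal/mol at B3LYP-D3(BJ)/def2-SVP, 20.6 kcal/mol at M06-2X/def2-TZVP and 19.1 kcal/mol at ωB97M-V/def2-TZVP. What does the closure return? The calculation gives a reaction energy of -7.8 kcal/mol in electronic energy between the minima at the two ends of the path at ωB97M-V/def2-TZVP//B3LYP-D3(BJ)/def2-SVP in the gas phase.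

The items can then be taken one by one. On the height: the blind forecast of 27.0 kcal/mol for the barrier in electronic energy above the minimum at the reactant end of the path at ωB97M-V/def2-TZVP//B3LYP-D3(BJ)/def2-SVP in the gas phase came out 7.9 kcal/mol too high. On the length of the new bond: the blind forecast of 1.82 Å for C3-O9 at the transition state came out 0.21 Å too short. On the place of the saddle point along the path: the blind forecast that the transition state would be central does not hold: this is an early transition state.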